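`CC[C:3]([CH2:9]C)([O-:2])[C:1](C(OC)OC)=[O:8]`

Question: how does an ethyl group travel across the anion below, and what does the move cost? At the transition state, where does C9 stand between C3 and C1?

The reaction as drawn is `CC[C:3]([CH2:9]C)([O-:2])[C:1](C(OC)OC)=[O:8]>>CC[C:3](=[O:2])[C@:1](C(OC)OC)([CH2:9]C)[O-:8]`. As drawn, from left to right, this step is an alpha-ketol rearrangement of an alkoxide, a carbon group passing from the carbinol carbon to the carbonyl carbon.

Start with the structures. In the reactant, C3 carries the alkoxide oxygen O2 and two ethyl groups, one of them attached through its methylene carbon C9, and C3 is bonded to the ketone carbon C1. C1 carries the carbonyl oxygen O8 and the dimethoxymethyl group. One bond forms, C9-C1, and one breaks, C3-C9. In the drawn product, O2-C3 has risen to a double bond, C1-O8 has dropped to a single bond, and the formal negative charge sits on O8. The dimethoxymethyl group stays on C1 throughout the drawing, and the second ethyl group stays on C3.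

Three questions are open. How long are the two bonds to C9 at the transition state? How far has each one changed? What charge does C9 carry on the way?

By bond order is meant the Wiberg bond order in the IAO basis, by charge the IAO charge, at B3LYP-D3(BJ)/ma-def2-SVP (with p functions on hydrogen). The migrating carbon starts with C3-C9 at 1.56 Å at the reactant end of the path. The calculation locates it with C9-C1 at 2.19 Å and C3-C9 at 2.12 Å at the transition state. The product has C9-C1 at 1.56 Å at the product end of the path.

The same saddle point shows a C9-C1 bond order of 0.30 at the transition state and a C3-C9 bond order of 0.39. C9-C1 has made 31% of its change in bond order, and C3-C9 has made 59% of its change in bond order. At the transition state, C9-C1 is less advanced than C3-C9. The two carbon-oxygen bonds take part there too, with an O2-C3 bond order of 1.41 at the transition state and a C1-O8 bond order of 1.50.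

Where does this structure lie between reactant and product? On average the two forming and breaking bonds stand at 45% of their change in bond order, and this is a central transition state. As for the course of the path, the path has a single stage.

For the migrating carbon itself, the calculation has a charge of -0.25 e on C9 at the reactant end of the path and a charge of -0.33 e on C9 at the transition state.

What remains is the cost. Unless something else is named, barriers are counted from the minimum at the reactant end of the path and given in free energy (low modes after Grimme, 1 M), in a conductor-like polarizable continuum model of water, at M06-2X/def2-TZVP//B3LYP-D3(BJ)/ma-def2-SVP (with p functions on hydrogen); the geometries were optimised in that medium too. The climb to the saddle point comes out as a barrier that comes to 17.1 kcal/mol in free energy (low modes after Grimme, 1 M) above the minimum at the reactant end of the path at M06-2X/def2-TZVP//B3LYP-D3(BJ)/ma-def2-SVP (with p functions on hydrogen) in a conductor-like polarizable continuum model of water. The step closes with a reaction energy that comes to -5.3 kcal/mol in free energy (low modes after Grimme, 1 M) between the minima at the two ends of the path at M06-2X/def2-TZVP//B3LYP-D3(BJ)/ma-def2-SVP (with p functions on hydrogen) in a conductor-like polarizable continuum model of water.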